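`CC[S:2]CC(=O)OC.C[C:8](=[O:1])[O:7][OH:5]`

Question: how high is the barrier of the step drawn below, between a sulfide and a peracid, and how far does that number differ from level to level when every level uses the same optimised structures?

Sulfur S2 carries an ethyl group on one side and, on the other, a methylene group attached to the carbonyl carbon of a methyl ester. In the peracid, C8 carries a methyl group, is double-bonded to O1 and is single-bonded to O7. O7 is joined to O5, and O5 carries H5. The sulfur starts with two carbon neighbours and no oxygen, and the oxygen-oxygen link of the peracid stands next to C8.

The reaction as drawn is `CC[S:2]CC(=O)OC.C[C:8](=[O:1])[O:7][OH:5]>>CC[S@@:2](CC(=O)OC)=[O:5].C[C:8]([OH:1])=[O:7]`.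

Reading the two sides against each other, S2-O5 forms and H5-O1 forms, while O5-H5 breaks and O5-O7 breaks. O7-C8 rises to a double bond and C8-O1 drops to a single bond. So O5 ends on the sulfur, H5 ends on O1, and the acid on the right keeps C8 with its two oxygens.

The step drawn here, read from left to right, is an oxidation of a sulfide or thiophene at sulfur by a peracid. The barrier is computed for the neutral sulfide and the neutral peracid in the gas phase, so it gives no rate, and this step alone does not show how a sulfide compares with its sulfoxide.

The saddle point and the minima on both sides were optimised at B3LYP-D3(BJ)/def2-SVP, and every other level is a single point on those structures. For the energies, the level is B3LYP-D3(BJ)/def2-SVP in the gas phase, the energies are given in electronic energy and a barrier is counted from the separated molecules, unless something else is named. What barrier belongs to the level of the geometry? What does each single point give? What reaction energy comes with each level? And how large is each shift against the geometry's own level?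

The geometry's own level comes first, with a 3.2 kcal/mol barrier at B3LYP-D3(BJ)/def2-SVP in the gas phase, in electronic energy, above the separated molecules. The first single point comes to a 4.3 kcal/mol barrier at B3LYP-D3(BJ)/6-31G(d)//B3LYP-D3(BJ)/def2-SVP in the gas phase, in electronic energy, above the separated molecules. The second has a 9.8 kcal/mol barrier at PBE0-D3(BJ)/def2-TZVP//B3LYP-D3(BJ)/def2-SVP in the gas phase, in electronic energy, above the separated molecules. The third yields a 16.7 kcal/mol barrier at M06-2X/6-311+G(d,p)//B3LYP-D3(BJ)/def2-SVP in the gas phase, in electronic energy, above the separated molecules. The fourth stands at a 13.6 kcal/mol barrier at ωB97X-D/6-311+G(d,p)//B3LYP-D3(BJ)/def2-SVP in the gas phase, in electronic energy, above the separated molecules.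

Now the reaction energies, taken in the same order. The geometry's own level gives a reaction energy of -31.2 kcal/mol at B3LYP-D3(BJ)/def2-SVP in the gas phase, in electronic energy, between the separate, relaxed molecules of the two sides. The first single point has a reaction energy of -30.6 kcal/mol at B3LYP-D3(BJ)/6-31G(d)//B3LYP-D3(BJ)/def2-SVP in the gas phase, in electronic energy, between the separate, relaxed molecules of the two sides. The second comes to a reaction energy of -44.0 kcal/mol at PBE0-D3(BJ)/def2-TZVP//B3LYP-D3(BJ)/def2-SVP in the gas phase, in electronic energy, between the separate, relaxed molecules of the two sides. The third yields a reaction energy of -32.8 kcal/mol at M06-2X/6-311+G(d,p)//B3LYP-D3(BJ)/def2-SVP in the gas phase, in electronic energy, between the separate, relaxed molecules of the two sides. The fourth stands at a reaction energy of -33.2 kcal/mol at ωB97X-D/6-311+G(d,p)//B3LYP-D3(BJ)/def2-SVP in the gas phase, in electronic energy, between the separate, relaxed molecules of the two sides.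

That leaves the shifts of the barrier, again in the same order. For the first single point, going from B3LYP-D3(BJ)/def2-SVP to B3LYP-D3(BJ)/6-31G(d)//B3LYP-D3(BJ)/def2-SVP, in electronic energy in the gas phase, raises the barrier, counted from the separated molecules, by 1.1 kcal/mol. For the second, going from B3LYP-D3(BJ)/def2-SVP to PBE0-D3(BJ)/def2-TZVP//B3LYP-D3(BJ)/def2-SVP, in electronic energy in the gas phase, raises the barrier, counted from the separated molecules, by 6.6 kcal/mol. For the third, going from B3LYP-D3(BJ)/def2-SVP to M06-2X/6-311+G(d,p)//B3LYP-D3(BJ)/def2-SVP, in electronic energy in the gas phase, raises the barrier, counted from the separated molecules, by 13.5 kcal/mol. For the fourth, going from B3LYP-D3(BJ)/def2-SVP to ωB97X-D/6-311+G(d,p)//B3LYP-D3(BJ)/def2-SVP, in electronic energy in the gas phase, raises the barrier, counted from the separated molecules, by 10.4 kcal/mol. Outside that comparison, ωB97M-V/def2-TZVP, which benchmarks usually find more accurate, gives this step a reaction energy of -43.2 kcal/mol on the same geometries.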